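Two bonds have to be made in `CC(C)/[CH:7]=[S+:9]/[O-:3].CS/[CH:6]=[CH:5]/C>>CS[C@H:6]1[C@H:7](C(C)C)[S:9][O:3][C@@H:5]1C`: C7-C6 and O3-C5. Of the bonds drawn double, C7-S9 drops to a single bond and C6-C5 drops to a single bond. The step drawn here, read from left to right, is a 1,3-dipolar cycloaddition of a sulfine (a thiocarbonyl oxide) to an alkene. This sulfine has two forms, and this step starts from the one with the larger group on carbon across from the oxygen; its barrier and reaction energy count from that form alone.

Each partner brings two ring termini to the step: C7 and O3 from the sulfine, C6 and C5 from the alkene. S9 is the middle atom of the dipole, and it takes up no new bond. On the left of the arrow it bears a formal positive charge and O3 a formal negative one; the drawn ring carries a formal charge on neither atom. C7 carries the isopropyl group, C6 the methylthio group and C5 the methyl group, and each of the three keeps its group in the drawn ring. That ring closes through the five atoms C7, S9, O3, C5 and C6, with C7-C6 as the new carbon-carbon bond and O3-C5 as the new carbon-oxygen bond. The drawing also gives C5, C6 and C7 each a defined configuration. The transition state is endo, with methyl as the reference group, and its reacting atoms form a ring of five atoms. This case leaves open how high the barrier stands and where the transition state lies along the path.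

In what follows, the setting, unless another is named: electronic energy, B3LYP-D3(BJ)/def2-SVP, the gas phase, with a barrier measured from the complex of the two partners. Further, by bond order is meant the Wiberg bond order in the IAO basis, by charge the IAO charge. The pairs to watch are C7 with C6 and O3 with C5. For these pairs, at 24% of the stretch of the path in which the bonds change, the electronic energy at B3LYP-D3(BJ)/def2-SVP in the gas phase is 14.6 kcal/mol above the complex of the two partners, with C7-C6 at 2.48 Å (bond order 0.15), O3-C5 at 2.42 Å (0.12).

How high is the barrier? The calculation gives a barrier of 19.1 kcal/mol at B3LYP-D3(BJ)/def2-SVP in the gas phase, in electronic energy, above the complex of the two partners. Beside it stands a barrier of 26.2 kcal/mol at ωB97M-V/def2-TZVP//B3LYP-D3(BJ)/def2-SVP in the gas phase, in electronic energy, above the complex of the two partners.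

Where does the transition state lie? 47% of the stretch of the path in which the bonds change lies before the transition state. How far have C7-C6 and O3-C5 come at the transition state? The two forming bonds have made 37% of their change in bond order at the transition state, on average: by that measure (under 40% early, over 60% late) it is early; where it lies on the way, in per cent of the stretch, is another measure.

Then C7 and C6, with O3 and C5, come into view once more: at 75% of the stretch of the path in which the bonds change, the electronic energy at B3LYP-D3(BJ)/def2-SVP in the gas phase is 4.3 kcal/mol above the complex of the two partners, with C7-C6 at 1.85 Å (bond order 0.81), O3-C5 at 1.88 Å (0.67). The point at 75% of that stretch is not the path's end: its energy stands 36.1 kcal/mol above the minimum at the product end of the path. The step has a -31.8 kcal/mol reaction energy at B3LYP-D3(BJ)/def2-SVP in the gas phase, in electronic energy, between the minima at the two ends of the path. Oxidised sulfur needs a larger basis than def2-SVP. This step's reaction energy is better taken from ωB97M-V/def2-TZVP, which on the same geometries gives -27.9 kcal/mol.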